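As drawn, the reactant end of the path holds two molecules with no bond between them, and the step runs `C/[N+:8]([CH2-:7])=[CH:1]/C.C[C:9]#[C:6]C1OCCO1>>C[N:8]1[CH2:7][C:6](C2OCCO2)=[C:9](C)[C@H:1]1C`. As drawn, from left to right, this step is a 1,3-dipolar cycloaddition of an azomethine ylide to an alkyne. In the ylide, N8 carries the formal positive charge and a methyl group. It is bonded to C7, a methylene end with the formal negative charge, and it is drawn double-bonded to C1, which carries a methyl group and one hydrogen. In the alkyne, the triple bond joins C9 and C6. C9 carries a methyl group, and C6 carries a five-membered ring with two oxygen atoms in it.

Reading across the arrow, two bonds form: C1-C9 and C7-C6. C1-N8 drops to a single bond, and C9-C6 is drawn double on the product side. In the product, N8, C7, C6, C9 and C1 make up a five-membered ring. The methyl groups on N8, C1 and C9 and the oxygen-containing ring on C6 all remain in place. The drawing leaves open where the transition state lies on the path, how high it stands, and whether the two new bonds change in concert or in sequence. Those matters belong to the calculation.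

The level is B3LYP-D3(BJ)/def2-SVP in the gas phase, the energies are given in electronic energy and a barrier is counted from the complex of the two partners, unless something else is named. Charges are IAO charges and bond orders are Wiberg bond orders in the IAO basis.

The atoms to look at are the pairs C1 with C9 and C7 with C6: the point at 26% of the stretch of the path in which the bonds change has an electronic energy at B3LYP-D3(BJ)/def2-SVP in the gas phase of 6.4 kcal/mol above the complex of the two partners, with 2.58 Å for C1-C9 (bond order 0.16), 2.52 Å for C7-C6 (0.17).

Where does the transition state lie? The transition state comes at 30% of the stretch of the path in which the bonds change. How high does it stand? The climb comes out as a 6.5 kcal/mol barrier above the complex of the two partners, in electronic energy at B3LYP-D3(BJ)/def2-SVP in the gas phase. Beside it stands a 7.1 kcal/mol barrier above the complex of the two partners, in electronic energy at ωB97M-V/def2-TZVP//B3LYP-D3(BJ)/def2-SVP in the gas phase.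

How far have the two forming bonds come at the transition state? Early or late is judged here by the bond orders: on average the two forming bonds have come 20% of their way at the transition state (early under 40%, late over 60%), which makes it early; the place on the way, in per cent of the stretch, is a second measure. Which of C7-C6 and C1-C9 has come further there? C7-C6 and C1-C9 are about equally far along at the transition state.

And along the path as a whole, do C7-C6 and C1-C9 change together or one after the other? Along the path C7-C6 and C1-C9 change together. The path has a single stage.

Then look again at C1-C9 and C7-C6: the point at 50% of the stretch of the path in which the bonds change has an electronic energy at B3LYP-D3(BJ)/def2-SVP in the gas phase of 1.6 kcal/mol above the complex of the two partners, with 2.25 Å for C1-C9 (bond order 0.44), 2.20 Å for C7-C6 (0.46). The path goes on beyond the point at 50% of that stretch: the energy there is still 77.8 kcal/mol above the minimum at the product end of the path. For the step as drawn, the calculation gives a reaction energy of -76.2 kcal/mol between the minima at the two ends of the path, in electronic energy at B3LYP-D3(BJ)/def2-SVP in the gas phase.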